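Let us start at the board with the six atoms that make up the ring at the saddle point of `CC/[CH:8]=[CH:1]/[CH:6]=[O:5].CCO[CH:3]=[CH2:9]>>CCO[C@@H:3]1[O:5][CH:6]=[CH:1][C@H:8](CC)[CH2:9]1`: O5, C6, C1, C8, C9 and C3.

The step drawn here, read from left to right, is a hetero-Diels-Alder reaction of a heterodiene with an alkene.

We walk round those atoms on the drawn structures. In the first molecule O5 is double-bonded to C6, C6 is singly bonded to C1, and C1 is double-bonded to C8, which carries the ethyl group. In the second molecule the methylene end C9 is double-bonded to C3, which carries the ethoxy group. Two bonds form, C8-C9 and O5-C3. C1-C6 rises to a double bond, while C8-C1, C6-O5 and C9-C3 each drop to a single bond. The saddle point has the endo shape, with ethoxy as the reference group.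

We found that saddle point, and the minima on both sides, by optimisation at B3LYP-D3(BJ)/def2-SVP. Every other level on our board is a single point on those structures. Three questions stand open. How high is the barrier at each level? What reaction energy does each level give? And by how much does each barrier differ from the one at the level of the optimisation?

What follows is electronic energy at B3LYP-D3(BJ)/def2-SVP in the gas phase, with each barrier counted from the separated molecules, wherever nothing else is named. The level of the optimisation itself gives a 13.2 kcal/mol barrier above the separated molecules, in electronic energy at B3LYP-D3(BJ)/def2-SVP in the gas phase. We now take the other levels one functional after another, and within a functional one basis set after another. The opening entry is a 20.8 kcal/mol barrier above the separated molecules, in electronic energy at B3LYP/def2-SVP//B3LYP-D3(BJ)/def2-SVP in the gas phase. Changing the basis set, we write down a 20.4 kcal/mol barrier above the separated molecules, in electronic energy at B3LYP/6-31G(d)//B3LYP-D3(BJ)/def2-SVP in the gas phase. Moving to the next functional, the board gets a 16.3 kcal/mol barrier above the separated molecules, in electronic energy at ωB97X-D/def2-SVP//B3LYP-D3(BJ)/def2-SVP in the gas phase. Its second basis set brings a 19.0 kcal/mol barrier above the separated molecules, in electronic energy at ωB97X-D/6-311+G(d,p)//B3LYP-D3(BJ)/def2-SVP in the gas phase. The closing entry is an 18.0 kcal/mol barrier above the separated molecules, in electronic energy at M06-2X/6-311+G(d,p)//B3LYP-D3(BJ)/def2-SVP in the gas phase.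

Now we turn to the other end of the step, the product `CCO[C@H]1C[C@@H](CC)C=CO1` with its newly closed ring, and keep the same order. The level of the optimisation brings a reaction energy that comes to -31.2 kcal/mol between the separate, relaxed molecules of the two sides, in electronic energy at B3LYP-D3(BJ)/def2-SVP in the gas phase. Next on the board stands a reaction energy that comes to -24.0 kcal/mol between the separate, relaxed molecules of the two sides, in electronic energy at B3LYP/def2-SVP//B3LYP-D3(BJ)/def2-SVP in the gas phase. Beneath that we write a reaction energy that comes to -23.4 kcal/mol between the separate, relaxed molecules of the two sides, in electronic energy at B3LYP/6-31G(d)//B3LYP-D3(BJ)/def2-SVP in the gas phase. The next functional contributes a reaction energy that comes to -36.7 kcal/mol between the separate, relaxed molecules of the two sides, in electronic energy at ωB97X-D/def2-SVP//B3LYP-D3(BJ)/def2-SVP in the gas phase. With its second basis set we have a reaction energy that comes to -29.8 kcal/mol between the separate, relaxed molecules of the two sides, in electronic energy at ωB97X-D/6-311+G(d,p)//B3LYP-D3(BJ)/def2-SVP in the gas phase. The final entry in this column is a reaction energy that comes to -31.9 kcal/mol between the separate, relaxed molecules of the two sides, in electronic energy at M06-2X/6-311+G(d,p)//B3LYP-D3(BJ)/def2-SVP in the gas phase.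

Back to the barrier, and to the third question, in the same order of levels. We begin with the dispersion term: at B3LYP-D3(BJ)/def2-SVP, in electronic energy, the D3(BJ) dispersion term lowers the barrier, counted from the separated molecules, by 7.6 kcal/mol. For the next entry, going from B3LYP-D3(BJ)/def2-SVP to B3LYP/6-31G(d)//B3LYP-D3(BJ)/def2-SVP, in electronic energy in the gas phase, raises the barrier, counted from the separated molecules, by 7.2 kcal/mol. Then we pass to the next functional, and going from B3LYP-D3(BJ)/def2-SVP to ωB97X-D/def2-SVP//B3LYP-D3(BJ)/def2-SVP, in electronic energy in the gas phase, raises the barrier, counted from the separated molecules, by 3.1 kcal/mol. With its second basis set, going from B3LYP-D3(BJ)/def2-SVP to ωB97X-D/6-311+G(d,p)//B3LYP-D3(BJ)/def2-SVP, in electronic energy in the gas phase, raises the barrier, counted from the separated molecules, by 5.8 kcal/mol. And for the closing entry on our board, going from B3LYP-D3(BJ)/def2-SVP to M06-2X/6-311+G(d,p)//B3LYP-D3(BJ)/def2-SVP, in electronic energy in the gas phase, raises the barrier, counted from the separated molecules, by 4.8 kcal/mol.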